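`CC(=O)OC[C:9]1=[CH:6][C@H:4](C)[S:3](=O)(=O)[CH2:8]1>>CC(=O)OC[C:9](/[CH:6]=[CH:4]/C)=[CH2:8].O=[S:3]=O`

`C[C@H:4]1[CH:6]=[C:9](CC#N)[CH2:8][S:3]1(=O)=O>>C/[CH:4]=[CH:6]/[C:9](CC#N)=[CH2:8].O=[S:3]=O`

Each of the two reactions drawn here, read from left to right, is a cheletropic loss of sulfur dioxide from a 3-sulfolene to a diene.

The single change between the two structures is the group on C9: the acetoxymethyl member carries a methylene joined to the oxygen of an acetate ester, and the cyanomethyl member carries a methylene joined to a cyano group. Each starting molecule is a five-membered ring of S3, C4, C6, C9 and C8. S3 is a sulfone sulfur with two oxygens, C6 and C9 are joined by the ring's double bond, C8 is a ring methylene, and C4 is a stereocentre with a methyl group and one hydrogen. In both reactions C4-S3 and C8-S3 break, and S3 leaves the ring with its two oxygens. No atoms that were apart become bonded. Along the carbon chain, C4-C6 rises to a double bond, C9-C8 rises to a double bond, and C6-C9 drops to a single bond. C9, which holds the changed group, has no bond to S3; it stands next to C8, an atom that loses its bond to S3. The products are sulfur dioxide and an open-chain diene, with the methyl group on C4 at one end of the chain, the methylene C8 at the other, and the changed group still on C9.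

No lower barrier is named where the two lie within 1.0 kcal/mol; the zero of both barriers is the reactant at its lowest located minimum; one set of geometries, from the gas phase, serves both media; electronic energy and the level B3LYP-D3(BJ)/def2-SVP hold for every barrier here.

In the gas phase the calculation gives 16.2 kcal/mol for the acetoxymethyl member and 19.3 kcal/mol for the cyanomethyl member: the two lie 3.1 kcal/mol apart, and the acetoxymethyl member has the lower barrier.

The acetoxymethyl member comes to a barrier of 17.6 kcal/mol in a conductor-like polarizable continuum model of toluene, the cyanomethyl member to one of 19.9 kcal/mol; the gap is 2.3 kcal/mol, and the lower barrier is the acetoxymethyl member's.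

Between the gas phase and the conductor-like model of toluene the two barriers move by +1.4 kcal/mol (the acetoxymethyl member) and +0.6 kcal/mol (the cyanomethyl member): the gap (the cyanomethyl member's barrier less the acetoxymethyl member's) goes from +3.1 kcal/mol to +2.3 kcal/mol and so moves by 0.8 kcal/mol.

For the 397 pairs counted in this class, which 293 reactions make up, the median size of a barrier's move is 0.6 kcal/mol, that of a gap's move 0.4 kcal/mol; 0.8 kcal/mol or less holds for eight of ten gaps; counted over the 225 pairs whose gap is called in the gas phase: the same order in the conductor-like model of toluene in 197, the other order in none, too close to call in 28; this pair is among those counted.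

With a further pair of the class in view, take the gap in the gas phase as the estimate of the gap in the conductor-like model of toluene, usually to within 0.8 kcal/mol; the barriers themselves move somewhat further: 0.6 kcal/mol in the median against 0.4 kcal/mol, less than twice as far; how true the continuum model is lies outside these numbers.

The gap of this pair moves by 0.8 kcal/mol, which lies within the 0.8 kcal/mol of eight in ten; the acetoxymethyl member has the lower barrier in the gas phase and in the conductor-like model of toluene alike: the order holds.

How often such an estimate holds was counted on some computed cases of the class; for further cases it may hold less often.

On the same geometries the more reliable ωB97M-V/def2-TZVP gives gas-phase barriers of 30.7 kcal/mol for the acetoxymethyl member and 32.7 kcal/mol for the cyanomethyl member.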